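`CCCC[S:8][O:6][CH2:9][C:1]#[CH:2]`

C2-S8 has to form and C9-O6 has to break in the reaction `CCCC[S:8][O:6][CH2:9][C:1]#[CH:2]>>CCCC[S@@:8]([CH:2]=[C:1]=[CH2:9])=[O:6]`. The step drawn here, read from left to right, is a [2,3]-sigmatropic rearrangement of a propargylic sulfenate to an allenyl sulfoxide.

The reactant is an open-chain molecule with a single functional sequence. A straight butyl chain ends at the divalent sulfur S8, S8 is singly bonded to O6, O6 is singly bonded to the methylene carbon C9, and C9 carries the alkyne. C1 is the inner alkyne carbon: it is bonded to C9, triple-bonded to C2, and bears no hydrogen. C2 is the terminal alkyne carbon and bears one hydrogen. Apart from the butyl chain on S8, the reacting atoms carry hydrogen alone, with two hydrogens on C9. S8, O6, C9, C1 and C2 make up an unbranched chain in the reactant, with S8 and C2 at its ends. C2-S8 forms between those two ends, and at the saddle point the reacting atoms form a ring of five atoms. C9-O6 breaks in the same step, and O6 then stays bonded to S8 alone. Three further bonds change order as drawn: O6-S8 rises to a double bond, C1-C9 rises to a double bond, and C2-C1 drops to a double bond. New in the product is an allene running through C2, C1 and C9, with C1 at its centre, C9 as a methylene end and C2 keeping its hydrogen. S8 now bears the butyl chain, the doubly bonded O6 and C2, and it is drawn with a defined configuration.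

Gas phase, electronic energies, barriers from the reactant at its lowest located minimum; the geometries come from B3LYP-D3(BJ)/def2-SVP. This step's barrier reads 21.7 kcal/mol at B3LYP-D3(BJ)/def2-SVP and 16.3 kcal/mol at B3LYP-D3(BJ)/def2-TZVP, a move by -5.4 kcal/mol. The 65 steps of its class computed alike show -5.2 kcal/mol in the median for that change, eight of ten between -6.0 kcal/mol and -4.3 kcal/mol: this step lies inside that span. A next step of this class computed alike: its barrier at B3LYP-D3(BJ)/def2-SVP plus the class's median, give or take 0.9 kcal/mol, is what to expect at B3LYP-D3(BJ)/def2-TZVP: it held in eight of ten or more of these steps. For this step too the sum came within the allowance: 16.5 kcal/mol, 0.2 kcal/mol from its barrier at B3LYP-D3(BJ)/def2-TZVP; taken as it is, the barrier at B3LYP-D3(BJ)/def2-SVP misses that at B3LYP-D3(BJ)/def2-TZVP by 5.4 kcal/mol; this step is itself among the 65 steps counted.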